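We start with what stands on the board before anything changes: `C=[C:3]=[N:1][C:4](=C)[C:9](C)(C)[CH3:8]>>C[C:9](C)=[CH2:8].C=[CH:3][N:1]=[C:4]=C`. The reactant is one chain, a cumulated carbon-carbon-nitrogen unit whose nitrogen is bonded to a vinylic carbon, and that carbon carries a terminal methylene and a tert-butyl group. Across the arrow C3-H8 forms, while C8-H8 breaks and C9-C4 breaks; the reacting atoms make a ring of six at the transition state. On the right we draw two molecules, and where the path ends, the product molecules lie side by side in one complex.

Reactant end of the path, transition state, product end: in that order, the named atoms' IAO charges, at B3LYP-D3(BJ)/def2-SVP, in e: H8 0.12, 0.14, 0.13; C8 -0.38, -0.28, -0.33; C9 0.06, 0.04, 0.05; C4 0.12, 0.13, 0.21; N1 -0.22, -0.19, -0.22; C3 0.22, 0.05, -0.02.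

C3 is the central carbon of the cumulated unit, joined to N1 on one side and to a terminal methylene on the other, and it is the atom that takes up H8; among the named atoms C3 has become more negative by 0.17 e on the way to the transition state, more than any other. C8 is the methyl carbon of the tert-butyl group that holds H8 at the start, with C9 as its only carbon neighbour, and on the way to the transition state C8 has become more positive by 0.10 e: the largest such shift among the named atoms. Taken together, the named atoms bear less charge, whatever its sign, at the transition state than at either end of the path.

Once more in the order reactant end of the path, transition state, product end, the bonds that change have these Wiberg orders (IAO basis, at B3LYP-D3(BJ)/def2-SVP): C3-H8 0.00, 0.58, 0.92; C8-H8 0.97, 0.35, 0.01; C9-C4 0.97, 0.42, 0.00; C9-C8 0.99, 1.41, 1.90; N1-C4 1.03, 1.60, 1.99; C3-N1 2.02, 1.39, 1.07.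

Over the bonds that form or break (C3-H8, C8-H8 and C9-C4), and not over those that only change their order, the synchronicity at the transition state comes to 0.96; at 1 all of them would have gone through the same share of their change in bond order.

C3 and C8 each stand at the end of two changing bonds, one to H8 and one to a neighbour in the ring. The Wiberg orders of an atom's own changing bonds, summed at the reactant end of the path, then at the transition state, then at the product end: C3 (C3-H8 and C3-N1): 2.02, 1.97, 1.99, with less than 0.10 between the three; C8 (C8-H8 and C9-C8): 1.96, 1.76, 1.91, with its lowest value at the transition state.

For the climb from this chain to the ring of six reacting atoms, the calculation finds a barrier in electronic energy above the minimum at the reactant end of the path at ωB97M-V/def2-TZVP//B3LYP-D3(BJ)/def2-SVP in the gas phase that comes to 68.5 kcal/mol.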